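The groups on and next to the reacting atoms can be read from the reaction as drawn: `CO[C:8]1=[CH:3][C@H:2]2[C:11](C(F)(F)F)=[CH:4][C@@H:9]1[C:7](=O)[O:5]2>>O=[C:7]=[O:5].CO[c:8]1[cH:9][cH:4][c:11](C(F)(F)F)[cH:2][cH:3]1`. The step drawn here, read from left to right, is a retro-Diels-Alder loss of carbon dioxide from the bicyclic adduct of a 2-pyrone and an alkyne. The reactant `CO[C:8]1=[CH:3][C@@H:2]2[O:5][C:7](=O)[C@H:9]1[CH:4]=[C:11]2C(F)(F)F` is a bicyclic lactone: a six-membered carbon ring spanned by a bridge of two atoms. That bridge is the ester unit, and its ends are the bridgeheads C9 and C2, each of which bears one hydrogen. C7, the carbonyl carbon of the bridge, is joined to C9, and O5, the ester oxygen, is joined to C2. The methoxy group stands on C8, next to C9, and the trifluoromethyl group stands on C11, next to C2. The ring has two double bonds as drawn, C8-C3 and C4-C11, and each of them has one substituted end. The product side holds two molecules. One is carbon dioxide, `O=[C:7]=[O:5]`, which contains C7 and O5. The other is the arene `CO[c:8]1[cH:9][cH:4][c:11](C(F)(F)F)[cH:2][cH:3]1`, a benzene ring with the methoxy and trifluoromethyl groups para to each other. Two bonds break, C9-C7 and C2-O5, and these two breaks detach the bridge as one unit. The bond O5-C7 rises to a double bond. C9-C4, C9-C8, C11-C2 and C2-C3, drawn single in the reactant, gain double-bond character in the benzene ring. C4-C11 and C8-C3 are bonds of that ring too. C9 and C2 are stereocentres in the reactant and ring carbons in the arene. The class is one in which one molecule becomes two; a single level serves throughout, B3LYP-D3(BJ)/def2-SVP in the gas phase, for geometries and harmonic frequencies too; a reaction energy here is the product side's energy less the reactant side's, taken between the separate, relaxed molecules of the two sides. For this step the calculation gives a reaction energy of -46.5 kcal/mol in electronic energy and of -48.9 kcal/mol with zero-point energy: its correction is -2.4 kcal/mol. Zero-point energy is what vibrations hold even at absolute zero; one molecule ends as two, so some vibrations have turned into free motion, and the product side holds less zero-point energy. Across all classes, over 8,144 computed steps in which one molecule becomes two (none larger than 24 non-hydrogen atoms), around a median of -3.8 kcal/mol, four in five of the corrections lie from -5.0 kcal/mol to -2.4 kcal/mol; for a step whose class is not counted, that gives: electronic reaction energy less 3.8 kcal/mol, margin 1.4 kcal/mol. In this one class 367 steps are counted: median correction -2.1 kcal/mol, four fifths of them between -2.4 kcal/mol and -1.6 kcal/mol; the step told here stands at the lower end of that range. The finer rule puts the reaction energy with zero-point energy of a further step of the class at its electronic reaction energy less 2.1 kcal/mol, margin 0.5 kcal/mol (how far that range reaches from its median); the margins told here describe the correction's spread, not the reaction energy's accuracy. Worked on this step, the rule by the count of molecules gives -50.3 kcal/mol; computed: -48.9 kcal/mol; 1.4 kcal/mol apart, inside the count's margin of 1.4 kcal/mol. The class's rule on this step: -46.5 kcal/mol less 2.1 kcal/mol gives -48.6 kcal/mol, 0.3 kcal/mol from the computed -48.9 kcal/mol, inside the class's margin of 0.5 kcal/mol; the nearer estimate is the class's.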